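The ring of atoms in which the bonds change has six members at the saddle point, and those atoms come from the two molecules of this reaction: `Cl[C:1]([CH:7]=[CH2:3])=[CH2:2].O=C1C=C(F)C(=O)[CH:5]=[CH:9]1>>O=C1C=C(F)C(=O)[C@@H:5]2[CH2:3][CH:7]=[C:1](Cl)[CH2:2][C@H:9]12`.

The step drawn here, read from left to right, is a Diels-Alder reaction.

Which atoms does the chlorinated molecule bring? `[CH2:3]=[CH:7][C:1](=[CH2:2])Cl` is the diene, a chain of four carbons, C2, C1, C7 and C3, with double bonds at C1-C2 and C3-C7. Chlorine sits on C1, C7 carries one hydrogen, and C2 and C3 are methylene ends.

Which atoms does the other molecule bring? `O=C1[CH:9]=[CH:5]C(=O)C(F)=C1` is a six-membered ring with two carbonyl groups and one fluorine. C5 and C9 share a double bond, and each bears one hydrogen and a carbonyl carbon as neighbour. The fluorine stands on the ring carbon attached to the carbonyl carbon on C5.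

Which bonds change? Two bonds form: C3-C5 forms, and C2-C9 forms. C5-C9 drops to a single bond. C1-C2 drops to a single bond. C3-C7 drops to a single bond. C7-C1 rises to a double bond.

What is new in the product? `O=C1C=C(F)C(=O)[C@@H:5]2[CH2:3][CH:7]=[C:1](Cl)[CH2:2][C@H:9]12` has a new six-membered carbon ring, fused to the carbonyl-bearing ring along C5-C9, and C5 and C9 are now stereocentres.

B3LYP-D3(BJ)/def2-SVP, gas phase, for energies, geometries and harmonic frequencies alike; in this class two molecules meet at the saddle point, and both barriers count from the separated molecules. This step's numbers are for its exo transition state, which lies above the endo one.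

No vibration is ever at rest; what all of them keep at absolute zero is the zero-point energy, and its change enters the barrier.

In electronic energy the barrier is 9.6 kcal/mol, with zero-point energy 11.1 kcal/mol: this step's correction comes to +1.5 kcal/mol.

Over 3,922 counted steps of the class: a median correction of +1.7 kcal/mol, +1.3 kcal/mol to +2.1 kcal/mol for four in five; this step's correction lies inside that range.

With only the electronic barrier of a further step in hand: add 1.7 kcal/mol, keep 0.4 kcal/mol as margin; at least four of five counted steps lay inside.

This step's own sum, 11.3 kcal/mol, misses the computed 11.1 kcal/mol by 0.2 kcal/mol: inside the margin.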